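Student: Which way round do the azide and the alkene join?

Tutor: Let us begin with what the two ways have in common. Both start from the same pair of molecules, `Clc1ccc([N:4]=[N+:1]=[N-:3])cc1` and `N#C[C:5](C#N)=[CH2:6]`. In the azide the nitrogen chain runs N4, N1, N3, and N4 carries the chlorophenyl ring. In the alkene C5 carries the two cyano groups, and C6 is the methylene end, joined to C5 by a double bond. Each way links the two ends of the nitrogen chain to the two carbons. Two new bonds form, the C5-C6 and N1-N4 double bonds drop to single bonds, and a five-membered ring closes. N1 stays in the middle of the chain, the chlorophenyl ring stays on N4, and C5 keeps both cyano groups.

The two ways part at one choice: which nitrogen goes to which carbon? The substituted carbon at terminal nitrogen path is drawn as `Clc1ccc([N:4]=[N+:1]=[N-:3])cc1.N#C[C:5](C#N)=[CH2:6]>>N#C[C:5]1(C#N)[N:3]=[N:1][N:4](c2ccc(Cl)cc2)[CH2:6]1`. On it, N3-C5 forms and N4-C6 forms. Read round the ring of its product, `N#C[C:5]1(C#N)[CH2:6][N:4](c2ccc(Cl)cc2)[N:1]=[N:3]1`, and you meet C5, N3, N1, N4 and C6. The substituted carbon at substituted nitrogen path exchanges the partners, and its product is `N#C[C:5]1(C#N)[CH2:6][N:3]=[N:1][N:4]1c1ccc(Cl)cc1`. Here N4-C5 forms and N3-C6 forms, and the ring reads C5, N4, N1, N3, C6. In this product the carbon with the two cyano groups is bonded directly to the nitrogen with the chlorophenyl ring.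

That leaves several open questions. How far have the new bonds come at each transition state? How high is each barrier? And what tells the two transition states apart?

For the bonds and charges that come next, bond orders are Wiberg bond orders in the IAO basis and charges are IAO charges, at B3LYP-D3(BJ)/def2-SVP. Take the substituted carbon at terminal nitrogen path. N4-C6 stands at 48% of its change in bond order at the transition state of the substituted carbon at terminal nitrogen path, and N3-C5 stands at 27% of its change in bond order. Now turn to the substituted carbon at substituted nitrogen path. N4-C5 stands at 23% of its change in bond order at the transition state of the substituted carbon at substituted nitrogen path, and N3-C6 stands at 51% of its change in bond order. Which of these two new bonds has come further? At the transition state of the substituted carbon at substituted nitrogen path, N3-C6 is further along than N4-C5. And where do the two saddle points stand along their paths? The transition state is early in both paths.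

Now for the heights. Unless something else is named, an energy here is an electronic energy at ωB97M-V/def2-TZVP on geometries from B3LYP-D3(BJ)/def2-SVP in the gas phase and a barrier is counted from the separated molecules. Between the two paths, going from the substituted carbon at terminal nitrogen path to the substituted carbon at substituted nitrogen path raises the barrier in electronic energy above the separated molecules at ωB97M-V/def2-TZVP//B3LYP-D3(BJ)/def2-SVP in the gas phase by 2.2 kcal/mol, from 15.7 kcal/mol to 17.9 kcal/mol. On these numbers, the substituted carbon at terminal nitrogen path is favoured over the substituted carbon at substituted nitrogen path, of the paths computed. The level behind that verdict is the one named with the gap, and the levels tried divide on which path they name. One further pair of barriers belongs beside it: the barrier in electronic energy above the separated molecules at B3LYP-D3(BJ)/def2-SVP in the gas phase on the substituted carbon at terminal nitrogen path, 10.9 kcal/mol, and that on the substituted carbon at substituted nitrogen path, 10.6 kcal/mol, are about the same. What about the two products? The reaction energy in electronic energy between the separate, relaxed molecules of the two sides at ωB97M-V/def2-TZVP//B3LYP-D3(BJ)/def2-SVP in the gas phase on the substituted carbon at terminal nitrogen path, -20.2 kcal/mol, and that on the substituted carbon at substituted nitrogen path, -20.0 kcal/mol, are about the same.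

Next, look inside the two transition states, at the two nitrogen ends of the azide. For the nitrogen with the chlorophenyl ring, the charge on N4 at the transition state of the substituted carbon at terminal nitrogen path, -0.13 e, and that at the transition state of the substituted carbon at substituted nitrogen path, -0.15 e, are about the same. For the terminal nitrogen, the charge on N3 at the transition state of the substituted carbon at terminal nitrogen path, -0.08 e, is more positive than that at the transition state of the substituted carbon at substituted nitrogen path, -0.13 e. Does the barrier go along with the charge on N3?

In this pair the lower barrier in electronic energy above the separated molecules at ωB97M-V/def2-TZVP//B3LYP-D3(BJ)/def2-SVP in the gas phase goes with the less negative charge on N3 at the transition state.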